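Start with what sits on the reacting atoms in `c1ccc([C:3]#[N+:5][S-:6])cc1.C[C:2](c1ncco1)=[CH2:8]>>C[C@:2]1(c2ncco2)[S:6][N:5]=[C:3](c2ccccc2)[CH2:8]1`. Partner A is `[S-:6][N+:5]#[C:3]c1ccccc1`, which bears C3, N5 and S6, and partner B is `[CH2:8]=[C:2](C)c1ncco1`, which bears C2 and C8. The step drawn here, read from left to right, is a 1,3-dipolar cycloaddition of a nitrile sulfide to an alkene.

What do you see on each side? C3 carries a phenyl ring and is joined to N5 by a triple bond, and S6 is the terminal atom bonded to N5. On the alkene, C2 carries a methyl group and an oxazole ring, while C8 is an unsubstituted methylene end. Which bonds have to form? C3-C8 forms and S6-C2 forms, so the two molecules join through both ends. As drawn, C3-N5 goes from a triple to a double bond and C8-C2 drops to a single bond. The product ring has five members, with sulfur and nitrogen side by side.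

What would you expect from these structures alone? The forecaster reasoned that C3 would be the electrophilic site of partner A. It expected C8 to be the most nucleophilic position of partner B. The forecaster concluded that C3-C8 should be further along than S6-C2 at the transition state. It expected S6-C2 to lag, with a large sulfur atom on one end and a carbon that would become quaternary on the other. Sulfur-carbon bonds should be longer by nature than carbon-carbon bonds, and the forecaster judged that this would widen the gap between the two distances. On the barrier, the forecaster expected a loss of conjugation to raise it and charge matching to lower it.

Now go to the transition state and measure. The optimised structure has lengths of 2.20 Å for C3-C8 and 2.92 Å for S6-C2 at the transition state. The forecast of 2.20 Å for C3-C8 was exactly right, which counts as a hit. The forecast of 2.75 Å for S6-C2 was 0.17 Å too short.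

By bond order is meant the Wiberg bond order in the IAO basis, by charge the IAO charge, at B3LYP-D3(BJ)/def2-SVP. With that in hand, how far has each new bond come? C3-C8 stands at 31% of its change in bond order at the transition state, and S6-C2 stands at 19% of its change in bond order. The two forming bonds have made 25% of their change in bond order on average, and this is an early transition state. What of the two multiple bonds? The same structure has C3-N5 with a bond order of 2.11 at the transition state and C8-C2 with a bond order of 1.57.

Now the sequence of events. Along the path S6-C2 lags behind C3-C8. The blind forecast that C3-C8 would be further along than S6-C2 at the transition state has the numbers leaning in its favour: they put C3-C8 ahead, though not by enough on every measure for a firm call. The path runs in one stage.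

You can now ask how high the climb is. For the energies, unless the sentence names something else, read every energy as enthalpy at ωB97M-V/def2-TZVP on geometries from B3LYP-D3(BJ)/def2-SVP in the gas phase and every barrier as measured from the complex of the two partners. The calculation gives a barrier that comes to 15.6 kcal/mol above the complex of the two partners, in enthalpy at ωB97M-V/def2-TZVP//B3LYP-D3(BJ)/def2-SVP in the gas phase. The blind forecast of 15.0 kcal/mol for the barrier in enthalpy above the complex of the two partners at ωB97M-V/def2-TZVP//B3LYP-D3(BJ)/def2-SVP in the gas phase was 0.6 kcal/mol too low, which counts as a hit.

What does it cost to bend each partner into shape? The electronic distortion energy of partner A at B3LYP-D3(BJ)/def2-SVP in the gas phase, 13.0 kcal/mol, is larger than that of partner B, 5.2 kcal/mol. Bring in the attraction between the distorted partners. The 13.0 kcal/mol of electronic energy to distort partner A, the 5.2 kcal/mol of electronic energy to distort partner B and the electronic interaction energy of -14.5 kcal/mol between them add up to the barrier of 3.7 kcal/mol in electronic energy above the separated molecules at B3LYP-D3(BJ)/def2-SVP in the gas phase. And the frontier orbitals of the two partners? The gap from the HOMO of partner A to the LUMO of partner B at B3LYP-D3(BJ)/def2-SVP, 4.6 eV, and the gap from the HOMO of partner B to the LUMO of partner A at B3LYP-D3(BJ)/def2-SVP, 4.4 eV, are about the same.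

Where does the step end? The ring closes with a reaction energy of -39.8 kcal/mol between the minima at the two ends of the path, in enthalpy at ωB97M-V/def2-TZVP//B3LYP-D3(BJ)/def2-SVP in the gas phase.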